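`[C:6]([N:3](C)[CH3:5])([N:4]1[CH2:1]C([CH2:7]1)Oc1ccc2c(/c(cc(-c3ncn4c(c3)ccc4)o2)=N/O)c1)=[O:2]`

The part that moves is the bond C6-N4 in this molecule: `[C:6]([N:3](C)[CH3:5])([N:4]1[CH2:1]C([CH2:7]1)Oc1ccc2c(/c(cc(-c3ncn4c(c3)ccc4)o2)=N/O)c1)=[O:2]`. What happens here is a turn around the carbon-nitrogen bond of a urea. On one side of the bond stands the carbonyl carbon C6, which carries the oxygen O2 and the dimethylamino nitrogen N3, with the methyl carbon C5 on N3. On the other side stands N4, the nitrogen of an azetidine ring, bonded to the ring methylene carbons C1 and C7. The ring carbon opposite N4 carries an ether oxygen, which leads out to a fused aromatic system bearing an oxime group. The source of the coordinates and energies is OrbMol v2 (a neural network potential). The drawing leaves several matters open. Which ring carbon faces O2 at each end of the motion, and do the ends differ in anything beyond the fold of the rest? How far does each ring carbon travel around the bond? What happens at N4 and along C6-N4 during the turn? Does the other urea bond, C6-N3, take part? What does the turn cost, and does it pay anything back?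

C7 and C1 trade places: C7 is on the side of O2 in the starting form, C1 in the final form. The drawing makes C7 and C1 equivalent: the two ends differ only in how the rest is folded. The torsions answer the second question. The torsion O2-C6-N4-C7 is about -15° in the starting form, 51° at the top of the barrier and about 130° in the final form. The torsion angle O2-C6-N4-C1 reads -51° at the top of the barrier, against about -130° in the starting form and about 15° in the final form. At the top of the barrier C7 and C1 straddle the carbonyl plane and lean toward O2. The third question has its answer in two readings. At the top of the barrier C6-N4 comes to 1.44 Å; it is 1.39 Å in the starting form and 1.39 Å in the final form. The angle sum at N4 reads about 320° at the top of the barrier, against 335° in the starting form and 335° in the final form. The fourth answer lies on the dimethylamino side. C6-N3 is 1.37 Å in the starting form, 1.35 Å at the top of the barrier and 1.37 Å in the final form. In the starting form the twist about N3-C6 (zero when flat) is about 5°, at the top of the barrier about 0°, in the final form about 5°. The cost comes last. Gas-phase electronic energy is meant, counted from the starting form, except where stated. The turn demands a 6.6 kcal/mol barrier in electronic energy and a free energy barrier of 6.9 kcal/mol at 298 K (low modes after Grimme). The path started from one starting conformer. As for the balance between the ends, the end minus the start is 0.1 kcal/mol in electronic energy, too little to call one the lower. The free energy of the step at 298 K comes to 0.0 kcal/mol. The potential approximates ωB97M-V with def2-TZVPD. One further route concerns N4, the atom bonded to C1, C7 and C6. Only one of the two paths over the top was calculated.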